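`Br[C:7](=[CH2:5])[CH2:2][N:9]=[N+:1]=[N-:3]`

Take N3-C5 and N9-C2: which has to be made and which has to be broken in `Br[C:7](=[CH2:5])[CH2:2][N:9]=[N+:1]=[N-:3]>>Br[C:7]([CH2:5][N:3]=[N+:1]=[N-:9])=[CH2:2]`? As drawn, from left to right, this step is a [3,3]-sigmatropic shift of an allylic azide (Winstein rearrangement). The molecules on the two sides of this step are the same, though atoms have changed places: the step is degenerate. You can answer from the drawing: N3-C5 forms and N9-C2 breaks. What does the left side hold? C2 carries two hydrogens and is bonded to N9 of the azide chain N9, N1, N3, with the positive formal charge on N1 and the negative one on N3. C2 is joined to C7, and C7 has a double bond to the methylene end C5. And the right side? Now the azide chain hangs on C5 through N3, and the negative formal charge stands on the terminal N9. C2-C7 rises to a double bond, and C7-C5 drops to a single bond. What else sits at the reacting atoms? C7, between the two methylene carbons, bears the bromine. A solvent model enters by single points alone, on the geometries optimised in the gas phase; barriers are told in electronic energy, at B3LYP-D3(BJ)/def2-SVP; every barrier is taken from the reactant at its lowest located minimum. From the gas phase to a conductor-like polarizable continuum model of acetonitrile this step's barrier goes from 27.2 kcal/mol to 25.5 kcal/mol: the change of medium shifts the barrier by -1.7 kcal/mol. Looking at all 140 counted steps of this class, the barrier shifts by a median of -1.7 kcal/mol, in eight of ten steps by -2.6 kcal/mol to -0.7 kcal/mol; this step, itself counted, lies within that span. When a further step of the class is taken up, the barrier in the conductor-like model of acetonitrile is estimated as the one in the gas phase less 1.7 kcal/mol; the margin on that is 1.0 kcal/mol (so far does the span reach from its median); the margin takes up the spread of the shift: how near a continuum model comes to a real solvent is another matter; with 1.0 kcal/mol of margin on 1.7 kcal/mol, eight cases of ten share the sign of the shift, while its size runs from -2.6 kcal/mol to -0.7 kcal/mol. Put to this step, the rule gives 27.2 kcal/mol less 1.7 kcal/mol, or 25.5 kcal/mol: to the tenth the barrier computed in the conductor-like model of acetonitrile; without the 1.7 kcal/mol of the rule the gap is 1.7 kcal/mol.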